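In `[CH:7]#[N+:5][S-:4].c1cc([C:6]2=[CH:1]CCC2)co1>>c1cc([C@@:6]23CCC[C@@H:1]2[S:4][N:5]=[CH:7]3)co1`, a furan ring sits directly on the reacting carbon C6, and its partner across the double bond, C1, bears one hydrogen. As drawn, from left to right, this step is a 1,3-dipolar cycloaddition of a nitrile sulfide to an alkene. The nitrile sulfide `[CH:7]#[N+:5][S-:4]` is a chain of three heavy atoms: C7, which bears one hydrogen, is triple-bonded to N5, which carries a formal positive charge, and N5 is joined to S4, which carries a formal negative charge. The alkene `[CH:1]1=[C:6](c2ccoc2)CCC1` is a cyclopentene: C6 and C1 are the two carbons of its double bond, and three methylene groups complete the five-membered ring. Two bonds form, C7-C6 and S4-C1. In the product `[CH:7]1=[N:5][S:4][C@H:1]2CCC[C@@:6]12c1ccoc1`, C6-C1 is a single bond, C7-N5 is a double bond, and the formal charges are gone. C6, C7, N5, S4 and C1 make up a new five-membered ring, which shares C6-C1 with the carbocycle. C6 carries the furan ring, and the drawn product has a defined configuration at C6 and at C1. The barriers told here are electronic energies, all at B3LYP-D3(BJ)/def2-SVP; the structures are the gas-phase ones throughout, and a solvent model is laid on them in single-point calculations; the zero of every barrier is the separated molecules. This step has a barrier of 4.2 kcal/mol in the gas phase and one of 5.7 kcal/mol in a conductor-like polarizable continuum model of toluene; the shift with the change of medium is +1.5 kcal/mol. With 570 steps of this class counted, the median of the shifts is +1.4 kcal/mol, and +0.9 kcal/mol to +2.3 kcal/mol is the span of eight in ten; this step is one of the counted; it lies within that span. Should a further step of the class come up, add 1.4 kcal/mol to the value in the gas phase, and the result estimates that step's barrier in the conductor-like model of toluene; that estimate has a margin of 0.9 kcal/mol (so far does the span reach from its median); the margin speaks of the shift alone and leaves open whether the continuum model is right; at 0.9 kcal/mol the margin is over half of the median's 1.4 kcal/mol: the rule says which way the barrier shifts rather than how far. With this step's own numbers the rule reads 4.2 kcal/mol plus 1.4 kcal/mol, or 5.6 kcal/mol, and the calculation in the conductor-like model of toluene has 5.7 kcal/mol, and that leaves 0.1 kcal/mol, inside the margin; without the 1.4 kcal/mol of the rule the gap is 1.5 kcal/mol.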